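The bonds that have to be made and broken stand in the labels of the reaction as drawn: `C1CC[C@@]2(C)[C@@H](C(/C=C/C(OC)=O)=CC[C@@H]2C1(C)C)[CH:6]=[O:2].[OH:5][C:8](=O)[C@@H]1CCC[N:1]1/[CH:11]=[CH:4]\C>>C1CC/[N+:1]([C@@H]1[C:8]([O-:5])=O)=[CH:11]/[C@@H:4](C)[C@@H:6]([OH:2])[C@@H]1C(=CC[C@H]2[C@]1(CCCC2(C)C)C)/C=C/C(=O)OC`. C6-C4 forms, O2-H5 forms and H5-O5 breaks. H5 sits on O5 in the proline enamine and on O2 in the product. C11-C4 turns into a single bond, N1-C11 becomes a double bond and C6-O2 falls to a single bond. In the product N1 carries a positive formal charge and O5 a negative one. What happens here is an addition of a proline enamine to an aldehyde.

How high is the saddle point of this step? Is that height a single number, or several? Which kind of energy and which zero go with each?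

Before any height come the terms of the count. For what comes here, the zero is the separate molecules, in gas-phase electronic energy, if nothing else is said. Behind structures and energies stands OrbMol v2, which is a neural network potential. On these terms the step faces a barrier that comes to 14.3 kcal/mol above the separate molecules, in electronic energy. The path was followed from a single initial conformer.

Does that height stay put when the kind of energy changes? On the scale of free energy (298 K and 1 atm, Grimme's treatment of low modes), the barrier counted from the separate molecules is 18.5 kcal/mol above its value in electronic energy. The treatment of low modes after Grimme gives each vibration an entropy between that of a harmonic oscillator and that of a free rotor, the softer the vibration the closer to the rotor, and it leaves zero-point energy and enthalpy harmonic. The step now faces a barrier that comes to 32.8 kcal/mol above the isolated molecules, in free energy.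

What, then, of the zero? The isolated molecules give one zero, and the two partners held together at a minimum give a second. The same saddle point then carries a barrier that comes to 24.1 kcal/mol above the two partners' complex, in electronic energy. From the partners' complex the electronic barrier is 9.8 kcal/mol higher than from the isolated molecules. In free energy the saddle point carries a barrier that comes to 27.4 kcal/mol above the two partners' complex, in free energy.

What lies on the product side? This step has a reaction energy of 6.6 kcal/mol from the first minimum to the last (a count that starts at the reactant complex), in electronic energy. The potential imitates ωB97M-V with def2-TZVPD. A shift fitted to DFT on related steps lowered the energy of the saddle point by three tenths of a kcal/mol.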